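Notes to self, read off the drawing before anything else: `C1[C@@H]2[C@@](CC([C@@H]1C)=O)(C)CC[C@@]1([C@@H]3CC(c4c([c:1]c(OC[CH:7]=[CH2:9])c(c4C)O)[C@]3(C)CC[C@@]21C)=O)C>>C1[C@H]2[C@]3(CC[C@]4(C)[C@@H](C[C@@H](C)C(C4)=O)[C@]3(C)CC[C@]2(c2c(c(c(c3[c:1]2[CH2:9][CH:7]CO3)O)C)C1=O)C)C`. On the left, C1 is a ring carbon of the arene, it carries the unpaired electron and it bears no hydrogen. One neighbour of C1 carries the ether oxygen, and the next carbon round from that one bears the hydroxyl group. The other neighbour of C1 is bonded to a quaternary carbon of the polycycle, a carbon with a methyl group on it. From the ether oxygen comes a methylene, then C7, which has one hydrogen and a double bond to C9, the terminal methylene. On the right, C9 is bonded to C1, and C7 carries the unpaired electron. The drawing shows a closure of a six-membered ring by an aryl radical onto an allyl group. One bond forms, C9-C1, and nothing breaks as drawn. C9-C7 falls to a single bond.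

Open questions: how close are C9 and C1 in the transition state, and what has become of the alkene bond there? The saddle point has C9-C1 at 2.29 Å at the transition state. For comparison, the product has C9-C1 at 1.53 Å in the path's last minimum. Now the alkene carbons, across all three structures: the calculation shows a C9-C7 separation of 1.32 Å at the reactant end, C9-C7 measuring 1.35 Å at the transition state and C9-C7 measuring 1.49 Å at the end of the path.

Next, the energies, and a note on what they mean: gas-phase free energy (low modes after Grimme, at 298 K and 1 atm) is meant, measured from the reactant-side minimum. Both geometries and energies were obtained with OrbMol v2, which is a neural network potential. How high is the climb? This step has a barrier of 9.8 kcal/mol. And where does it finish? The balance of the step comes out as a -25.1 kcal/mol reaction energy, from the first minimum to the last. The path was traced from one starting conformer. The potential was fitted to ωB97M-V/def2-TZVPD.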